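What the forecaster could see was the drawing of the step, with the bonds that change marked. What it could not see was any number from the calculation. The step as drawn is `C(=C\[C@H]1[C@@H](N([C:3](=[O:6])[O:1][C:4]([CH3:7])(C)C)C(=S)Nc2ccnc3cc(Cl)ccc32)C(N1c1ccc(cc1)Cl)=O)/c1ccccc1>>[C:4](C)(C)=[CH2:7].c1(Cl)cc2nccc(c2cc1)NC(N([C@H]1C(=O)N([C@H]1/C=C/c1ccccc1)c1ccc(Cl)cc1)[C:3](=[O:1])[OH:6])=S`.

This is a loss of isobutene from a tert-butyl carbamate.

Which atoms take part? In the reactant C4, the tertiary carbon of the tert-butyl group, is bonded to O1. O1 is bonded to the carbonyl carbon C3, and O6 is the carbonyl oxygen. H7 is one of the hydrogens on the methyl carbon C7. The carbamate nitrogen also bears a thiocarbonyl group and a carbon of a four-membered lactam ring. Between the two sides O6-H7 forms, while C4-O1 and C7-H7 break. C3-O6 becomes a single bond, and O1-C3 and C4-C7 each rise to a double bond.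

What should the substituent on nitrogen do to the barrier? The forecaster reasoned that the nitrogen lone pair would be shared with the thiourea unit and would donate less into C3. That should make the departing fragment a better leaving group. O6 should also be somewhat less basic, and that should partly offset the gain. The forecaster concluded that this case should need a somewhat smaller barrier than a simple tert-butyl ester.

Where should H7 be at the saddle point? The forecaster pictured H7 shared about equally between C7 and O6. It reasoned that the methyl beside a cation-like C4 would be strongly acidic and that O6 would be a weakened base. It expected C7-H7 and O6-H7 to have nearly equal lengths.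

How high is the barrier?

OrbMol v2 (a neural network potential) gave both energies and geometries. The potential imitates ωB97M-V/def2-TZVPD. A small network taught on like steps at the potential's target DFT level adjusted the electronic energies and left the geometries unchanged.

Gas-phase electronic energy is meant, measured from the path's first minimum.

For this step the climb comes to a barrier of 37.9 kcal/mol. The blind forecast of 36.0 kcal/mol for the barrier proved 1.9 kcal/mol too low. The path started from a single initial conformer.

And the step as a whole? The computation yields a reaction energy of 12.8 kcal/mol, between the two end minima, with the products still together as one complex.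

What happens to the bonds among the heavy atoms? The Wiberg bond orders were computed with GFN2-xTB. The optimised structures have a C4-O1 length of 1.48 Å at the start of the path. Opposite it stand a bond order of 0.10 for C4-O1 in the transition state and a C4-O1 distance of 2.35 Å at the transition state. The three remaining bonds around the carbamate carbon and the isobutene unit carry a bond order of 1.43 for C3-O6, a bond order of 1.54 for O1-C3 and a bond order of 1.37 for C4-C7.

What of the hydrogen on the methyl carbon? Here the computed structures have C7-H7 of length 1.09 Å at the reactant end of the path. Beside it stand a bond order of 0.57 for C7-H7 at the transition state and a C7-H7 distance of 1.23 Å in the transition structure. The guess of 1.30 Å for C7-H7 came out 0.07 Å too long.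

That leaves the bond that H7 forms to the carbonyl oxygen. The calculation finds O6-H7 measuring 0.99 Å at the path's end. Set against it are a bond order of 0.23 for O6-H7 at the saddle point and an O6-H7 distance of 1.47 Å at the saddle. The forecast of 1.32 Å for O6-H7 was 0.15 Å too short. Electronic energies hold no zero-point energy, while a hydrogen moves in this step.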